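`CC(C)/[CH:5]=[S+:7]/[O-:3].C/[CH:4]=[CH:8]/C(F)(F)F>>CC(C)[C@H:5]1[S:7][O:3][C@@H:4](C)[C@@H:8]1C(F)(F)F`

`CC(C)/[CH:5]=[S+:7]/[O-:3].C/[CH:4]=[CH:8]/OC(F)(F)F>>CC(C)[C@@H:5]1[S:7][O:3][C@H:4](C)[C@H:8]1OC(F)(F)F`

The two reactions drawn here belong to one class: read from left to right, each is a 1,3-dipolar cycloaddition of a sulfine (a thiocarbonyl oxide) to an alkene.

Same in the trifluoromethyl member and the trifluoromethoxy member: the sulfine. C5 carries one hydrogen and an isopropyl group and is double-bonded to S7, which holds the formal plus charge; S7 is also bonded to O3, which holds the formal minus charge. The alkene's C4 end is the same as well: it carries one hydrogen and a methyl group and is double-bonded to C8. Bond changes, for both reactions: C5-C8 forms and O3-C4 forms, so the two end atoms of the sulfine, C5 and O3, join the two alkene carbons. C8-C4 drops to a single bond, and C5-S7 drops to a single bond. No bond is drawn as breaking. The one change sits on C8: a trifluoromethyl group joined through its carbon in the trifluoromethyl member, a trifluoromethoxy group joined through its oxygen in the trifluoromethoxy member. The varied group therefore stands directly on an atom that gains a bond. Each product is a neutral ring of five atoms, running C5, S7, O3, C4, C8 and back to C5, with the isopropyl group on C5, the methyl group on C4 and the varied group on C8.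

No structure is optimised anew for either level: the geometries are those of B3LYP-D3(BJ)/def2-SVP; both members' barriers are counted from the separated molecules; a gap is called only where it is larger than 1.0 kcal/mol; electronic energy and the gas phase apply to every barrier here.

For the trifluoromethyl member the barrier at B3LYP-D3(BJ)/def2-SVP is 5.8 kcal/mol, for the trifluoromethoxy member it is 8.3 kcal/mol; the gap is 2.5 kcal/mol, and the lower barrier is the trifluoromethyl member's.

At B3LYP-D3(BJ)/def2-TZVP the calculation gives 16.4 kcal/mol for the trifluoromethyl member and 17.9 kcal/mol for the trifluoromethoxy member: the trifluoromethyl member has the lower barrier, by 1.5 kcal/mol.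

Set against B3LYP-D3(BJ)/def2-SVP, B3LYP-D3(BJ)/def2-TZVP moves the trifluoromethyl member's barrier by +10.6 kcal/mol and the trifluoromethoxy member's by +9.6 kcal/mol: the gap (the trifluoromethoxy member's barrier less the trifluoromethyl member's) goes from +2.5 kcal/mol to +1.5 kcal/mol and so moves by 1.0 kcal/mol.

For the 436 pairs counted in this class, which 356 reactions make up, a barrier's move has a median size of 9.1 kcal/mol, a gap's move one of 0.9 kcal/mol, and eight of ten gaps move by no more than 1.5 kcal/mol; counted over the 297 pairs whose gap is called at B3LYP-D3(BJ)/def2-SVP: the same order at B3LYP-D3(BJ)/def2-TZVP in 243, the other order in none, too close to call in 54; this pair is among those counted.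

If a further pair of this class is in question, carry the gap over from B3LYP-D3(BJ)/def2-SVP to B3LYP-D3(BJ)/def2-TZVP unchanged and allow 1.5 kcal/mol, which covers eight cases of ten; against a gap's 0.9 kcal/mol, a barrier's own median move is 9.1 kcal/mol: twice as much or more; none of these numbers says how accurate either level is.

Worked on this pair: a move of 1.0 kcal/mol, within the allowance of 1.5 kcal/mol; the trifluoromethyl member has the lower barrier at B3LYP-D3(BJ)/def2-SVP and at B3LYP-D3(BJ)/def2-TZVP alike: the order holds.

How often such an estimate holds was counted on some computed cases of the class; for further cases it may hold less often.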